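Begin at the reactant end of the path, before any bond has started to change. Here is the step as drawn: `CN1[CH2:7][C:5](Oc2ccccc2)=[C:6](C)[CH2:3]1>>Cn1[cH:7][c:5](Oc2ccccc2)[c:6](C)[cH:3]1.[H][H]`. As drawn, from left to right, this step is a loss of dihydrogen from a five-membered ring (a 1,4-elimination across the ring).

What are you looking at on the left? A ring of five atoms: the ring nitrogen, C7, C5, C6 and C3, in that order, with C3 closing back onto the nitrogen. The nitrogen carries a methyl group. C7 and C3 are the two ring carbons bonded to that nitrogen, and each is a methylene carbon with two hydrogens. Between them lies C5-C6, the one double bond of the ring as drawn. C5 carries a phenoxy group through its oxygen, and C6 carries a methyl group. The two methylene carbons therefore have different neighbours: C7 stands next to the carbon with the phenoxy group, C3 next to the carbon with the methyl group.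

And on the right? Two molecules. One is the same ring of five atoms, now a pyrrole, with the methyl group still on the nitrogen, the phenoxy group still on C5 and the methyl group still on C6. C7 and C3 each keep one hydrogen. The other molecule is dihydrogen, made of H7 and H3.

Which bonds have to change? You can count them off the two drawings. Two bonds break: H7-C7 and C3-H3. One bond forms: H7-H3. Each methylene carbon gives up one hydrogen, and the two hydrogens leave as a single molecule. H7 starts on C7 and H3 starts on C3, and the ring nitrogen stands between these two carbons.

What happens in the ring itself? C7-C5 rises to a double bond. C6-C3 rises to a double bond. C5-C6 drops to a single bond. So the one double bond of the reactant gives way to two in the ring of the product.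

Now take the three bonds that form and break, H7-H3, H7-C7 and C3-H3, and go to the saddle point. Where do they stand there?

How far a bond has come means the share that it has made of its change in Wiberg bond order between the path's two ends; energies are electronic, at B3LYP-D3(BJ)/def2-SVP, in the gas phase, counted from the minimum at the reactant end of the path. 46.4 kcal/mol up to the saddle point, +5.7 kcal/mol from end to end of the path. At the saddle point H7-H3 measures 1.12 Å (bond order 0.40), H7-C7 measures 1.52 Å (bond order 0.47) and C3-H3 measures 1.50 Å (bond order 0.48). On the mean the three forming and breaking bonds have come 45% of their way at the saddle point; the 128 steps of its class computed alike show a median of 47%, eight of ten between 45% and 55%: this step lies at the lower edge of that span, within a point of its end. Halved at the median of their reaction energies, +10.1 kcal/mol, these steps show a median of 45% at the saddle points of the less uphill half and of 48% in the other half: in this class the bonds have come less far at the saddle points of the less uphill steps; this step is of the less uphill half. Beside two other classes computed alike, from the most downhill on, each with its median reaction energy and the median of how far the bonds have come at its saddle points: a retro-Diels-Alder loss of dinitrogen from a 3,6-dihydropyridazine to a diene, 274 steps: -31.5 kcal/mol, 38%; a ring closure of an alpha-diazoimine to a 1,2,3-triazole, 54 steps: -22.4 kcal/mol, 20%; this step's class, 128 steps: +10.1 kcal/mol, 47%. In this step's class the bonds have come within 8 points of the class's median in eight of ten or more of the steps: so much to allow for on a next step of the class; less far the less uphill that next step is.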